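Student: When this fluorinated ring gives off its nitrogen, what happens to each bond, and how hard is the climb?

Tutor: Start with the bonds to be broken in `COCC[C@@:1]1(F)[N:8]=[N:2]1>>COCC[C:1]F.[N:8]#[N:2]`: C1-N8 and C1-N2. No new bond appears in the drawing. N8-N2 stands double on the left and triple on the right. As drawn, from left to right, this step is a loss of dinitrogen from a diazirine to a carbene.

Now look at what surrounds those bonds. The reactant is a three-membered ring. Its carbon, C1, carries a fluorine atom and a chain of two methylene groups that ends in a methoxy group. The other two ring atoms, N8 and N2, are joined to each other. On the right-hand side, C1 holds the fluorine and the chain alone, and the two nitrogen atoms leave as a separate molecule.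

Several questions stand open. Do the two ring bonds at C1 stretch by the same amount on the way to the saddle point? How much of their bond order has gone there, and where on the path does that put the saddle point? Where does the charge sit? Only then come the height of the climb and the end of the step.

Begin with the lengths. The optimised reactant has C1-N8 at 1.43 Å at the reactant end of the path and C1-N2 at 1.44 Å. The saddle point shows lengths of 1.72 Å for C1-N8 and 2.03 Å for C1-N2 at the transition state.

Bond order gives a second measure, and bond orders are Wiberg bond orders in the IAO basis and charges are IAO charges, at B3LYP-D3(BJ)/def2-SVP. The bond order of C1-N2 at the transition state, 0.54, is smaller than that of C1-N8, 0.68, and the nitrogen pair shows N8-N2 with a bond order of 2.35 at the transition state. Counted as progress, C1-N8 stands at 30% of its change in bond order, and C1-N2 stands at 44% of its change in bond order. The two breaking bonds have made 37% of their change in bond order on average. As for the place on the path, the saddle point is early, and the path has a single stage.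

Next, the charge. The ring carbon has 0.43 e on C1 at the reactant end of the path and 0.24 e on C1 at the transition state. One nitrogen shows -0.08 e on N8 at the reactant end of the path and 0.00 e on N8 at the transition state. The other shows -0.09 e on N2 at the reactant end of the path and -0.09 e on N2 at the transition state.

That leaves the energies. The level is ωB97M-V/def2-TZVP//B3LYP-D3(BJ)/def2-SVP in the gas phase, the energies are given in free energy (harmonic, 1 atm) and a barrier is counted from the reactant at its lowest located minimum, unless something else is named. The calculation gives a barrier of 35.7 kcal/mol above the reactant at its lowest located minimum, in free energy (harmonic, 1 atm) at ωB97M-V/def2-TZVP//B3LYP-D3(BJ)/def2-SVP in the gas phase. Other functionals can be put on the same structures: with the saddle point and the minima on both sides kept as optimised at B3LYP-D3(BJ)/def2-SVP, the barrier in free energy (harmonic, 1 atm) above the reactant at its lowest located minimum in the gas phase comes to 34.2 kcal/mol at B3LYP-D3(BJ)/def2-SVP, 38.8 kcal/mol at M06-2X/6-311+G(d,p), 37.7 kcal/mol at M06-2X/def2-TZVP, 37.6 kcal/mol at ωB97X-D/6-311+G(d,p) and 35.7 kcal/mol at ωB97M-V/def2-TZVP.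

Does a surrounding continuum shift the climb? At B3LYP-D3(BJ)/def2-SVP, in electronic energy, the SMD (solvation model based on density) continuum model of acetonitrile in place of the gas phase raises the barrier, counted from the reactant at its lowest located minimum, by 1.4 kcal/mol. In the other solvent, at B3LYP-D3(BJ)/def2-SVP, in electronic energy, the SMD (solvation model based on density) continuum model of toluene in place of the gas phase moves the barrier, counted from the reactant at its lowest located minimum, by 0.8 kcal/mol: the two values count as about the same.

Where does the step end? Between the reactant and the two products lies a reaction energy that comes to -6.2 kcal/mol between the separate, relaxed molecules of the two sides, in free energy (harmonic, 1 atm) at ωB97M-V/def2-TZVP//B3LYP-D3(BJ)/def2-SVP in the gas phase.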